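`FC(F)(F)[CH:7]1[CH:8]=[CH:2][CH:6]=[CH:5]1>>FC(F)(F)[C:7]1=[CH:8][CH:2]=[CH:6][CH2:5]1`

`N#C[CH:7]1[CH:8]=[CH:2][CH:6]=[CH:5]1>>N#C[C:7]1=[CH:8][CH:2]=[CH:6][CH2:5]1`

The pair shown is made of two reactions of a single class: from left to right as drawn, a [1,5]-sigmatropic hydrogen shift each time.

Both reactions keep one five-membered carbon ring from left to right, with two double bonds in it on each side. The left-hand side of the trifluoromethyl member is the ring with the trifluoromethyl group and H7 on C7; the left-hand side of the cyano member is that ring with the cyano group and H7 on C7. On the right-hand side of each, C5 carries the former H7 and C7 carries the group alone. For both members, H7-C5 is the new bond, and H7-C7 is lost. C7-C8 rises to a double bond, and C2-C6 rises to a double bond. C8-C2 drops to a single bond, and C6-C5 drops to a single bond. The one group changed between the members is trifluoromethyl in one and cyano in the other. On both sides it sits on C7, an atom whose bonds change, and C7 stands next to C5 in the ring.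

Reactants and products keep the structures optimised at B3LYP-D3(BJ)/def2-SVP, at whichever level their energy is computed; which member has the lower, that is the more negative, reaction energy is said only for differences above 1.0 kcal/mol; one definition serves both members: right-hand side less left-hand side, taken between the reactant and the product, each at its lowest located minimum; gas phase and electronic energy are common to the four reaction energies. For the reaction energy at B3LYP-D3(BJ)/def2-SVP the calculation returns -2.3 kcal/mol for the trifluoromethyl member and -8.9 kcal/mol for the cyano member; the difference comes to 6.6 kcal/mol, and the lower value belongs to the cyano member. Taken at ωB97M-V/def2-TZVP, the reaction energy is -1.4 kcal/mol in the trifluoromethyl member's case and -6.1 kcal/mol in the cyano member's, so that the cyano member lies 4.7 kcal/mol lower. Subtracting the trifluoromethyl member's reaction energy from the cyano member's gives the energy of a formal exchange: the cyano member's reaction forwards, the trifluoromethyl member's backwards. Putting ωB97M-V/def2-TZVP in place of B3LYP-D3(BJ)/def2-SVP shifts the trifluoromethyl member's reaction energy by +0.9 kcal/mol and the cyano member's by +2.8 kcal/mol: the difference goes from -6.6 kcal/mol to -4.7 kcal/mol, a change of 1.9 kcal/mol. Within the class (146 counted pairs from 105 reactions), the median shift of a reaction energy is 1.9 kcal/mol in size, the median change of a difference 0.7 kcal/mol; eight in ten differences change by 1.6 kcal/mol or less; of 81 pairs with a lower member at B3LYP-D3(BJ)/def2-SVP, that member is still the lower at ωB97M-V/def2-TZVP in 57, the other one in none, and the call is too close in 24; that count includes this pair. Given a further pair from this class, take the difference as it stands at B3LYP-D3(BJ)/def2-SVP and use that value at ωB97M-V/def2-TZVP: eight pairs out of ten stay within 1.6 kcal/mol; the lower member stays the lower in 57 of 81 pairs that can be ranked; one reaction energy alone shifts by 1.9 kcal/mol in the median, at least double the 0.7 kcal/mol of a difference; agreement between the two settings is counted; the accuracy of either level is a separate matter. Carried over unchanged, this pair's difference would be off by 1.9 kcal/mol, outside the 1.6 kcal/mol allowed; and the cyano member keeps the lower reaction energy from B3LYP-D3(BJ)/def2-SVP to ωB97M-V/def2-TZVP.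

How often such an estimate holds was counted on some computed cases of the class; for further cases it may hold less often.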